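I start with the drawing: `Br[C:5]([CH:3]=[CH2:7])=[CH2:6].COCC[CH:1]=[O:2]>>COCC[C@@H:1]1[CH2:6][C:5](Br)=[CH:3][CH2:7][O:2]1`. Bromine sits on C5, the carbon that carries the methylene end C6. Next to C5 stands C3, and C3 carries the other methylene end, C7. C1 is an aldehyde carbon, with O2 as its oxygen and a methoxyethyl chain as its substituent.

The product tells me which bonds change. C6-C1 forms. C7-O2 forms. C1-O2 drops to a single bond. C6-C5 and C3-C7 each drop to a single bond, and C5-C3 rises to a double bond. The product is a six-membered ring with one oxygen in it, and the bromine stays on C5. The step drawn here, read from left to right, is a hetero-Diels-Alder reaction of a diene with a heterodienophile.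

The transition state is exo, and at the saddle point the reacting atoms form a ring of six atoms. The saddle point and the minima on both sides were optimised at B3LYP-D3(BJ)/def2-SVP. Every other level is a single point on those structures. I have three questions. How high is the saddle point at its own level? What barrier does each of the other four levels assign to it? And what happens to the reaction energy from level to level?

Before any energy, I pin down the ground: here the level is B3LYP-D3(BJ)/def2-SVP in the gas phase, energies are told in electronic energy and a barrier is measured from the separated molecules, save where something else is named. The saddle point stands at a barrier of 22.6 kcal/mol above the separated molecules, in electronic energy at B3LYP-D3(BJ)/def2-SVP in the gas phase.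

I change the basis set and keep everything else, and the calculation gives a barrier of 25.4 kcal/mol above the separated molecules, in electronic energy at B3LYP-D3(BJ)/def2-TZVP//B3LYP-D3(BJ)/def2-SVP in the gas phase. Next comes a barrier of 21.0 kcal/mol above the separated molecules, in electronic energy at PBE0-D3(BJ)/def2-SVP//B3LYP-D3(BJ)/def2-SVP in the gas phase. After it stands a barrier of 26.1 kcal/mol above the separated molecules, in electronic energy at ωB97X-D/def2-SVP//B3LYP-D3(BJ)/def2-SVP in the gas phase. Then I reach a barrier of 27.7 kcal/mol above the separated molecules, in electronic energy at ωB97M-V/def2-TZVP//B3LYP-D3(BJ)/def2-SVP in the gas phase.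

Now the two ends of the path. I begin at the geometry's own level, with a -29.4 kcal/mol reaction energy between the separate, relaxed molecules of the two sides, in electronic energy at B3LYP-D3(BJ)/def2-SVP in the gas phase. In the same order of levels, I note a -22.6 kcal/mol reaction energy between the separate, relaxed molecules of the two sides, in electronic energy at B3LYP-D3(BJ)/def2-TZVP//B3LYP-D3(BJ)/def2-SVP in the gas phase. Then come a -38.0 kcal/mol reaction energy between the separate, relaxed molecules of the two sides, in electronic energy at PBE0-D3(BJ)/def2-SVP//B3LYP-D3(BJ)/def2-SVP in the gas phase and a -35.0 kcal/mol reaction energy between the separate, relaxed molecules of the two sides, in electronic energy at ωB97X-D/def2-SVP//B3LYP-D3(BJ)/def2-SVP in the gas phase. The closing value is a -29.8 kcal/mol reaction energy between the separate, relaxed molecules of the two sides, in electronic energy at ωB97M-V/def2-TZVP//B3LYP-D3(BJ)/def2-SVP in the gas phase.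

Now I set each barrier against the geometry's own level, one at a time. For the basis set, going from B3LYP-D3(BJ)/def2-SVP to B3LYP-D3(BJ)/def2-TZVP//B3LYP-D3(BJ)/def2-SVP, in electronic energy in the gas phase, raises the barrier, counted from the separated molecules, by 2.8 kcal/mol. Next, going from B3LYP-D3(BJ)/def2-SVP to PBE0-D3(BJ)/def2-SVP//B3LYP-D3(BJ)/def2-SVP, in electronic energy in the gas phase, lowers the barrier, counted from the separated molecules, by 1.6 kcal/mol. Then, going from B3LYP-D3(BJ)/def2-SVP to ωB97X-D/def2-SVP//B3LYP-D3(BJ)/def2-SVP, in electronic energy in the gas phase, raises the barrier, counted from the separated molecules, by 3.5 kcal/mol. Finally, going from B3LYP-D3(BJ)/def2-SVP to ωB97M-V/def2-TZVP//B3LYP-D3(BJ)/def2-SVP, in electronic energy in the gas phase, raises the barrier, counted from the separated molecules, by 5.1 kcal/mol.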